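`CC(=O)c1ccc(/[CH:7]=[CH:8]\[CH2:9][O:6][C:3]#[N:4])cc1>>CC(=O)c1ccc([C@H:7]([CH:8]=[CH2:9])[N:4]=[C:3]=[O:6])cc1`

`CC(C)O/[CH:7]=[CH:8]\[CH2:9][O:6][C:3]#[N:4]>>CC(C)O[C@@H:7]([CH:8]=[CH2:9])[N:4]=[C:3]=[O:6]`

As drawn, from left to right, either reaction is a [3,3]-sigmatropic rearrangement of an allylic cyanate or thiocyanate to an isocyanate or isothiocyanate.

A single group separates the two reactants: the group on C7. In the 4-acetylphenyl member, C7 is bonded to a carbon of a benzene ring, and an acetyl group stands on the ring carbon opposite that point of attachment. In the isopropoxy member, C7 is bonded to the oxygen of an isopropoxy group. The remaining chain is the same in both molecules. C7 is joined by a double bond to C8, C8 by a single bond to the methylene carbon C9, C9 to O6, and O6 to C3, which is joined by a triple bond to N4. Each reactant is an allylic cyanate that bears the varied group at the end of its allyl unit opposite C9. In both reactions N4-C7 forms and O6-C9 breaks. The reacting atoms N4, C3, O6, C9, C8 and C7 form a ring of six atoms at the transition state. Along this ring, C8-C7 drops to a single bond, C9-C8 rises to a double bond, C3-O6 rises to a double bond, and the triple bond N4-C3 becomes a double bond. The varied group therefore sits on an atom that gains a bond; in the 4-acetylphenyl member, the acetyl group lies further off, across the ring. Each product is an isocyanate in which C7 bears a hydrogen, the varied group, a vinyl group made up of C8 and C9, and the nitrogen N4 of the isocyanate unit.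

The kind of energy and the medium stay the same throughout: electronic energy, in the gas phase; the energies at both levels rest on the geometries optimised at B3LYP-D3(BJ)/def2-SVP; at 1.0 kcal/mol or less a gap counts as too close to call; a barrier means, for both members, the height above the reactant at its lowest located minimum. The barriers at B3LYP-D3(BJ)/def2-SVP are 14.9 kcal/mol for the 4-acetylphenyl member and 9.3 kcal/mol for the isopropoxy member; between the two lies a gap of 5.6 kcal/mol, the isopropoxy member being the lower. At B3LYP-D3(BJ)/def2-TZVP one finds a barrier of 12.6 kcal/mol for the 4-acetylphenyl member and of 6.8 kcal/mol for the isopropoxy member, a gap of 5.8 kcal/mol with the isopropoxy member as the lower. The change from B3LYP-D3(BJ)/def2-SVP to B3LYP-D3(BJ)/def2-TZVP moves the 4-acetylphenyl member's barrier by -2.3 kcal/mol and the isopropoxy member's by -2.5 kcal/mol; the isopropoxy member's barrier less the 4-acetylphenyl member's makes a gap of -5.6 kcal/mol before the change and of -5.8 kcal/mol after, a move of 0.2 kcal/mol. For the 206 pairs counted in this class, which 148 reactions make up, barriers move by 2.0 kcal/mol in the median, gaps by 0.4 kcal/mol, each taken without its sign; in eight of ten pairs the gap moves by 0.7 kcal/mol at most; 141 of the pairs have a gap that is called at B3LYP-D3(BJ)/def2-SVP: at B3LYP-D3(BJ)/def2-TZVP the order is kept in 134 of these, turned round in none and too close to call in 7; the count takes in this pair too. For a further pair of this class, the estimate of the gap at B3LYP-D3(BJ)/def2-TZVP is the gap at B3LYP-D3(BJ)/def2-SVP, to within 0.7 kcal/mol in eight cases of ten; a single barrier is another matter: its median move, 2.0 kcal/mol, is at least twice the gap's, 0.4 kcal/mol; what is counted is what the change of level does to a pair's gap, not the error of either level. Here the gap moves by 0.2 kcal/mol, which is within the allowance of 0.7 kcal/mol; the order of the two holds, with the isopropoxy member the lower at B3LYP-D3(BJ)/def2-SVP as at B3LYP-D3(BJ)/def2-TZVP.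

How often such an estimate holds was counted on some computed cases of the class; for further cases it may hold less often.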